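`CO[CH:6]=[C:9]=O.CC(C)[C:1](C)=[C:2]=O>>CO[C@H:6]1[C:9](=O)[C@:1](C)(C(C)C)[C:2]1=O`

`CC[CH:6]=[C:9]=O.CC(C)[C:1](C)=[C:2]=O>>CC[C@H:6]1[C:9](=O)[C@:1](C)(C(C)C)[C:2]1=O`

The two reactions shown share their class: either one, taken from left to right as drawn, is a [2+2] cycloaddition of two ketenes to a cyclobutane-1,3-dione.

Same in both the methoxy member and the ethyl member: the ketene on the left that holds C1 and C2, where C1 carries a methyl and an isopropyl group and is double-bonded to C2, the carbonyl carbon. Its partner on the left is a second ketene, with C6 double-bonded to the carbonyl carbon C9; C6 carries one hydrogen and the group that varies. The right-hand side of each member is one molecule: a four-membered carbon ring with two ketone groups on opposite corners. Two bonds form, C6-C2 and C9-C1, each joining one ketene to the other. C6-C9 drops to a single bond and C1-C2 drops to a single bond. Atoms joined on the left all stay joined on the right. One group is changed. The methoxy member has a methoxy group on C6, attached through its oxygen; the ethyl member has an ethyl group on C6, attached through its methylene carbon. On the left, that group sits directly on C6, an atom whose bonds change. On the right it is still on C6, now the ring carbon bonded to C9 and C2.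

The same structures, those optimised in the gas phase, are used in both media; right-hand side less left-hand side, taken between the separate, relaxed molecules of the two sides: that is either member's reaction energy; the four reaction energies are electronic energies, computed at B3LYP-D3(BJ)/def2-SVP; two reaction energies within 1.0 kcal/mol of each other are too close to call; otherwise the more negative one is named as the lower.

Taken in the gas phase, the reaction energy is -36.5 kcal/mol in the methoxy member's case and -32.7 kcal/mol in the ethyl member's: a difference of 3.8 kcal/mol, and the methoxy member lies lower.

The methoxy member has a reaction energy of -37.7 kcal/mol in a conductor-like polarizable continuum model of toluene, the ethyl member one of -33.9 kcal/mol: a difference of 3.8 kcal/mol, and the methoxy member lies lower.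

The ethyl member's reaction energy less the methoxy member's equals the energy of an exchange on paper, in which the ethyl member's reaction runs forwards and the methoxy member's backwards.

The methoxy member's reaction energy shifts by -1.2 kcal/mol between the gas phase and the conductor-like model of toluene; the ethyl member's shifts by -1.2 kcal/mol; the difference is +3.8 kcal/mol both times: unchanged to the tenth.

For 31 counted pairs from 32 reactions of the class, 0.1 kcal/mol is the median size of a difference's change, 1.3 kcal/mol that of a reaction energy's shift; in eight pairs out of ten the change is 0.2 kcal/mol or less; a lower member can be named in the gas phase in 25 pairs: in the conductor-like model of toluene the same member is lower in 24, the other in none, and the call is too close in 1; the pairs counted for the class include this pair.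

On a further pair from this class, carry the difference in the gas phase over unchanged; eight times out of ten the difference in the conductor-like model of toluene lies within 0.2 kcal/mol of that; of the 25 ranked pairs the ranking survives in 24; a difference changes by 0.1 kcal/mol in the median, a reaction energy on its own shifts by 1.3 kcal/mol: at least twice as much; what is measured is the change of medium, not the error of the continuum model.

In this pair the difference is the same to the tenth at both settings, within the rule's 0.2 kcal/mol; and the methoxy member keeps the lower reaction energy from the gas phase to the conductor-like model of toluene.

How often such an estimate holds was counted on some computed cases of the class; for further cases it may hold less often.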